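Which bonds change when this ring gives up its nitrogen, and what margin do I keep on a further step of the same class?

Begin with the drawing, `COCC(C)(C)[C@:9]1([Cl:5])[N:7]=[N:4]1>>COCC(C)(C)[C:9][Cl:5].[N:7]#[N:4]`, and look at what sits on the reacting atoms. C9 carries the chlorine atom Cl5 and one carbon substituent, a carbon bearing two methyl groups and a methoxymethyl group. N7 and N4 carry no substituent at all: each is bonded only to C9 and to the other nitrogen.

The step drawn here, read from left to right, is a loss of dinitrogen from a diazirine to a carbene.

The left side is one molecule, `COCC(C)(C)[C:9]1([Cl:5])[N:7]=[N:4]1`, and its ring has three atoms, one carbon and two nitrogens. The right side is two molecules. One is `COCC(C)(C)[C:9][Cl:5]`, the carbene, where C9 has two neighbours: Cl5 and the carbon with the two methyl groups. The other is `[N:7]#[N:4]`, dinitrogen, made of N7 and N4 alone. From left to right, C9-N7 breaks and C9-N4 breaks, and no bond forms between atoms that were apart. N7-N4, drawn as a double bond in the ring, rises to a triple bond.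

Each reaction energy is taken between the separate, relaxed molecules of the two sides; both levels are run on one set of geometries, from B3LYP-D3(BJ)/def2-SVP; electronic energies in the gas phase are used throughout.

For this step the calculation gives a reaction energy of 16.3 kcal/mol at B3LYP-D3(BJ)/def2-SVP and of 10.0 kcal/mol at ωB97M-V/def2-TZVP; the shift is -6.3 kcal/mol.

Over 107 counted steps of this class, the median shift is -6.2 kcal/mol and eight of ten fall between -6.8 kcal/mol and -5.3 kcal/mol; among those counted, this step lies inside that span.

Given a further step of the class, take 6.2 kcal/mol off the value at B3LYP-D3(BJ)/def2-SVP, and the result estimates that step's reaction energy at ωB97M-V/def2-TZVP, give or take 0.9 kcal/mol (how far that span reaches from its median); such a margin covers the move from one level to the other and says nothing of the error left at the second.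

On this step: 16.3 kcal/mol less 6.2 kcal/mol gives 10.1 kcal/mol; the calculation at ωB97M-V/def2-TZVP has 10.0 kcal/mol, a gap of 0.1 kcal/mol, inside the margin.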